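What barrier does this step have, `c1csc([C:8]#[N+:7][O-:6])c1.CCS[CH:4]=[CH2:3]>>CCS[C@H:4]1[C:8](c2cccs2)=[N:7][O:6][CH2:3]1`, and how much does that number depend on the level of theory?

Let us begin with the bonds. C8-C4 and O6-C3 form, and no bond breaks outright. C4-C3 drops to a single bond, while C8-N7 is drawn triple on the left and double on the right. The thiophene ring stays on C8, and the ethylthio group stays on C4.

The step drawn here, read from left to right, is a 1,3-dipolar cycloaddition of a nitrile oxide to an alkene.

At the saddle point the reacting atoms form a ring of five atoms. That saddle point and the minima on both sides were optimised at B3LYP-D3(BJ)/def2-SVP in the gas phase. Each further level below is a single point on those geometries. Two questions are open: how high is the barrier at each level, and what shift separates it from the geometry's own level?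

One convention comes ahead of the numbers: here the level is B3LYP-D3(BJ)/def2-SVP in the gas phase, energies are told in electronic energy and a barrier is measured from the separated molecules, save where something else is named.

For the geometry's own level, the calculation finds a barrier that comes to 9.7 kcal/mol above the separated molecules, in electronic energy at B3LYP-D3(BJ)/def2-SVP in the gas phase. The product side of the step comes with a reaction energy that comes to -43.8 kcal/mol between the separate, relaxed molecules of the two sides, in electronic energy at B3LYP-D3(BJ)/def2-SVP in the gas phase.

Now the single points, taken in two pairs, each pair sharing one functional. The first pair opens with a barrier that comes to 15.7 kcal/mol above the separated molecules, in electronic energy at M06-2X/6-311+G(d,p)//B3LYP-D3(BJ)/def2-SVP in the gas phase. Beside that barrier stands a reaction energy that comes to -49.1 kcal/mol between the separate, relaxed molecules of the two sides, in electronic energy at M06-2X/6-311+G(d,p)//B3LYP-D3(BJ)/def2-SVP in the gas phase. What is the shift?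

Set against B3LYP-D3(BJ)/def2-SVP, M06-2X/6-311+G(d,p)//B3LYP-D3(BJ)/def2-SVP raises the barrier, counted from the separated molecules, by 6.0 kcal/mol; both barriers are in electronic energy in the gas phase.

The partner of that level, with the other basis set, brings a barrier that comes to 18.8 kcal/mol above the separated molecules, in electronic energy at M06-2X/def2-TZVP//B3LYP-D3(BJ)/def2-SVP in the gas phase. For the whole step it gives a reaction energy that comes to -45.5 kcal/mol between the separate, relaxed molecules of the two sides, in electronic energy at M06-2X/def2-TZVP//B3LYP-D3(BJ)/def2-SVP in the gas phase. And the shift this time?

Set against B3LYP-D3(BJ)/def2-SVP, M06-2X/def2-TZVP//B3LYP-D3(BJ)/def2-SVP raises the barrier, counted from the separated molecules, by 9.1 kcal/mol; both barriers are in electronic energy in the gas phase.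

The second pair opens with a barrier that comes to 15.5 kcal/mol above the separated molecules, in electronic energy at ωB97X-D/6-311+G(d,p)//B3LYP-D3(BJ)/def2-SVP in the gas phase. Its companion figure for the whole step is a reaction energy that comes to -46.9 kcal/mol between the separate, relaxed molecules of the two sides, in electronic energy at ωB97X-D/6-311+G(d,p)//B3LYP-D3(BJ)/def2-SVP in the gas phase. Again we ask for the shift.

Set against B3LYP-D3(BJ)/def2-SVP, ωB97X-D/6-311+G(d,p)//B3LYP-D3(BJ)/def2-SVP raises the barrier, counted from the separated molecules, by 5.8 kcal/mol; both barriers are in electronic energy in the gas phase.

The last level on our way brings a barrier that comes to 18.0 kcal/mol above the separated molecules, in electronic energy at ωB97X-D/def2-TZVP//B3LYP-D3(BJ)/def2-SVP in the gas phase. The two sides of the step are then separated by a reaction energy that comes to -44.3 kcal/mol between the separate, relaxed molecules of the two sides, in electronic energy at ωB97X-D/def2-TZVP//B3LYP-D3(BJ)/def2-SVP in the gas phase. One shift remains to be asked for.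

Set against B3LYP-D3(BJ)/def2-SVP, ωB97X-D/def2-TZVP//B3LYP-D3(BJ)/def2-SVP raises the barrier, counted from the separated molecules, by 8.3 kcal/mol; both barriers are in electronic energy in the gas phase.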